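I start where the forecaster started. It saw the structures, the bonds that change, the level, the medium and the question put to it. It saw no number from the calculation. I take the step as drawn: `C/[N:7]=[C:9](\c1ccc(Cl)cc1)[O:5][c:1]1ccccc1>>C[N:7]([C:9](c1ccc(Cl)cc1)=[O:5])[c:1]1ccccc1`. The step drawn here, read from left to right, is a Chapman rearrangement.

I read the left side. C1 is the ipso carbon of a phenyl ring, and it hangs on O5. O5 is bonded to C9. C9 carries a chlorophenyl ring and a double bond to N7. N7 carries a methyl group. Now the right side. N7 holds three groups: the methyl group, C9 and C1. O5 stands on C9 alone, as a carbonyl oxygen. So the phenyl ring has moved from oxygen to nitrogen. C1-N7 forms. C1-O5 breaks. In the drawn structures, C9-N7 drops to a single bond and O5-C9 rises to a double bond. That is all the drawing tells me.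

The forecaster went on from there. It reasoned that the lone pair on N7 would attack C1 as C1-O5 stretched. The forecaster pictured C1 going briefly tetrahedral with negative charge gathering on the ring. It reasoned that a ring with no withdrawing group could not stabilise that charge. The chlorine on the other ring was thought to help only weakly through induction. The forecaster concluded that both points would push the barrier up. For the transition state it expected C1-N7 somewhat longer than C1-O5. It expected both at the upper limit of partial bonds. The forecaster argued that making and breaking would be tightly coupled. It concluded that the transition state would be central.

Now I go to the calculation. First the height of the climb. Unless something else is named, an energy here is a free energy (low modes after Grimme, 1 atm) at ωB97M-V/def2-TZVP on geometries from B3LYP-D3(BJ)/def2-SVP in the gas phase, and a barrier is counted from the minimum at the reactant end of the path. The calculation gives a barrier in free energy (low modes after Grimme, 1 atm) above the minimum at the reactant end of the path at ωB97M-V/def2-TZVP//B3LYP-D3(BJ)/def2-SVP in the gas phase that comes to 39.3 kcal/mol. The blind forecast of 39.0 kcal/mol for the barrier in free energy (low modes after Grimme, 1 atm) above the minimum at the reactant end of the path at ωB97M-V/def2-TZVP//B3LYP-D3(BJ)/def2-SVP in the gas phase was 0.3 kcal/mol too low, which counts as a hit. For the overall step I note a reaction energy of -16.1 kcal/mol in free energy (low modes after Grimme, 1 atm) between the minima at the two ends of the path at ωB97M-V/def2-TZVP//B3LYP-D3(BJ)/def2-SVP in the gas phase. The path has a single stage.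

Then the geometry. I begin with the bond that breaks. The path opens with C1-O5 measuring 1.38 Å at the reactant end of the path. The optimised structure of the saddle has C1-O5 measuring 1.69 Å at the transition state. The forecast of 1.88 Å for C1-O5 was 0.19 Å too long. Now the bond that forms. Here I find C1-N7 measuring 1.82 Å. The forecast of 1.95 Å for C1-N7 was 0.13 Å too long, which counts as a hit. The path closes with C1-N7 measuring 1.43 Å at the product end of the path.

What moves across the saddle? The calculation has a single imaginary frequency of 597i cm-1. Of the stretching of the two forming and breaking bonds in the imaginary mode, C1-N7 makes up 47%. Of the stretching of the two forming and breaking bonds in the imaginary mode, C1-O5 makes up 53%.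

Next come charges and bond orders. By bond order is meant the Wiberg bond order in the IAO basis, by charge the IAO charge, at B3LYP-D3(BJ)/def2-SVP. I take three atoms in turn, and I find C1 with a charge of 0.20 e at the reactant end of the path, O5 with a charge of -0.33 e and N7 with a charge of -0.32 e. The same three atoms show C1 with a charge of 0.24 e at the transition state, O5 with a charge of -0.40 e and N7 with a charge of -0.23 e.

Now the bonds. Around C1 I read C1-N7 with a bond order of 0.51 and C1-O5 with a bond order of 0.58. Around C9 I read O5-C9 with a bond order of 1.25 and C9-N7 with a bond order of 1.53.

How far has each bond come? C1-N7 has covered 51% of the way to its product bond order. C1-O5 has covered 41% of the way to its product bond order. On average the two forming and breaking bonds stand at 46% of their change in bond order. As to the look of the saddle, the blind forecast that the transition state would be central holds: this is a central transition state.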